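`COC(=O)c1ccc([C@@:1]2(C)[CH:9]=[CH:2][O:5]2)cc1>>COC(=O)c1ccc(/[C:1](C)=[CH:9]\[CH:2]=[O:5])cc1`

`C[C@@:1]1(C(F)F)[CH:9]=[CH:2][O:5]1>>C/[C:1](C(F)F)=[CH:9]/[CH:2]=[O:5]`

One class holds both reactions shown: taken from left to right as drawn, either one is a four-electron ring opening of a 2H-oxete.

A single group on C1 is changed: the 4-(methoxycarbonyl)phenyl member has a 4-(methoxycarbonyl)phenyl group there, the difluoromethyl member a difluoromethyl group. The left-hand side of each reaction is a four-membered ring of C1, C9, C2 and O5, closed by the single bond O5-C1, with a double bond between C9 and C2. The right-hand side of each reaction is an open chain that ends in an aldehyde: O5 is doubly bonded to C2, C2 singly bonded to C9, and C9 doubly bonded to C1. The bonds change alike in both members. O5-C1 breaks, and the ring is gone. O5-C2 rises to a double bond. C9-C1 rises to a double bond. C2-C9 drops to a single bond. No pair of atoms on the right-hand side is bonded that was unbonded on the left-hand side. The changed group stands on C1, one of the atoms whose bonds change: on the left-hand side C1 is the ring atom bonded to O5, and on the right-hand side it is an end of the double bond to C9. In the 4-(methoxycarbonyl)phenyl member the atom bonded to C1 is a carbon of the benzene ring, and the ester group stands at the para position, across that ring from C1. In the difluoromethyl member the atom bonded to C1 is the carbon that bears the two fluorine atoms.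

What is compared throughout is the electronic reaction energy at B3LYP-D3(BJ)/def2-SVP; reactants and products keep their gas-phase structures, and the solvent model is applied to these in a single-point calculation; for both members the reaction energy is taken between the reactant and the product, each at its lowest located minimum, right-hand side less left-hand side; which member has the lower, that is the more negative, reaction energy is said only for differences above 1.0 kcal/mol.

In the gas phase the 4-(methoxycarbonyl)phenyl member shows a reaction energy of -28.2 kcal/mol, the difluoromethyl member one of -24.9 kcal/mol; the 4-(methoxycarbonyl)phenyl member's reaction energy is the lower of the two, by 3.3 kcal/mol.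

Taken in a conductor-like polarizable continuum model of toluene, the reaction energy is -29.2 kcal/mol in the 4-(methoxycarbonyl)phenyl member's case and -25.2 kcal/mol in the difluoromethyl member's: the 4-(methoxycarbonyl)phenyl member is lower in reaction energy by 4.0 kcal/mol.

The difference, the difluoromethyl member's reaction energy less the 4-(methoxycarbonyl)phenyl member's, is itself a reaction energy: that of a formal exchange, the difluoromethyl member's reaction run forwards and the 4-(methoxycarbonyl)phenyl member's run backwards.

The 4-(methoxycarbonyl)phenyl member's reaction energy shifts by -1.0 kcal/mol between the gas phase and the conductor-like model of toluene; the difluoromethyl member's shifts by -0.3 kcal/mol; the difference was +3.3 kcal/mol and becomes +4.0 kcal/mol: a change of 0.7 kcal/mol.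

From 264 reactions of this class 368 pairs were formed and counted: the median shift of a reaction energy is 0.5 kcal/mol in size, the median change of a difference 0.3 kcal/mol; eight in ten differences change by 0.6 kcal/mol or less; ranking is possible in the gas phase for 303 pairs: in the conductor-like model of toluene the ranking comes out the same in 295, opposite in none, too close to call in 8; this pair was itself counted.

For one more pair from the class, the difference in the gas phase is kept as the estimate in the conductor-like model of toluene, with 0.6 kcal/mol either way covering eight cases out of ten; the ranking is kept in 295 of 303 ranked pairs; for a single reaction energy the median shift is 0.5 kcal/mol, above the difference's 0.3 kcal/mol yet under two times that; the accuracy of the continuum model is not what these counts test.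

The rule, applied to this pair, misses by 0.7 kcal/mol, outside the 0.6 kcal/mol allowed; in the gas phase as in the conductor-like model of toluene, the lower reaction energy belongs to the 4-(methoxycarbonyl)phenyl member.

How often such an estimate holds was counted on some computed cases of the class; for further cases it may hold less often.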